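`CC(=O)[C:3]([CH:5]=[CH2:8])=[N+:4]=[N-:1]`

An acetyl group and a vinyl group both sit on C3, the carbon that carries the diazo unit, in `CC(=O)[C:3]([CH:5]=[CH2:8])=[N+:4]=[N-:1]>>CC(=O)[C:3]1=[CH:5][CH2:8][N:1]=[N:4]1`. The step drawn here, read from left to right, is a 1,5-electrocyclisation of a vinyldiazo compound to a 3H-pyrazole. The reactant is an open chain: the diazo unit runs from C3 through N4 to the end nitrogen N1, with a positive formal charge on N4 and a negative one on N1. C5 carries one hydrogen, and C8, the end of the vinyl group, carries two. The product is a neutral five-membered ring made of C3, C5, C8, N1 and N4, with the acetyl group attached at C3. C8-N1 is the new bond and closes the ring; no bond breaks. C8-C5 drops to a single bond, which makes C8 a ring methylene. C5-C3 rises to a double bond, and C3-N4 drops to a single bond. Neither N4 nor N1 bears a formal charge in the product.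

By reaction energy is meant the difference between the reactant and the product, each at its lowest located minimum; the energies are electronic, in the gas phase; the geometries come from B3LYP-D3(BJ)/def2-SVP and stay the same at both levels. For this step the calculation gives a reaction energy of -0.3 kcal/mol at B3LYP-D3(BJ)/def2-SVP and of -8.1 kcal/mol at ωB97M-V/def2-TZVP; the shift is -7.8 kcal/mol. For this class (97 counted steps), the shift has a median of -6.7 kcal/mol, eight of ten from -7.8 kcal/mol to -5.7 kcal/mol; this step, one of those counted, lies at the lower end of that span. For a further step in this class, the reaction energy at ωB97M-V/def2-TZVP is estimated as the one at B3LYP-D3(BJ)/def2-SVP less 6.7 kcal/mol; the margin is 1.1 kcal/mol (how far the span above reaches from its median); the margin is on the shift between the two levels alone, not on how accurate either level is. Worked on this step, -0.3 kcal/mol less 6.7 kcal/mol makes -7.0 kcal/mol; at ωB97M-V/def2-TZVP the calculation gives -8.1 kcal/mol; 1.1 kcal/mol apart, inside the margin.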